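Start with what sits on the reacting atoms, and read it off the drawing: `[CH:2]#[N+:4][S-:9].c1ccc([C:3](c2ncco2)=[O:5])cc1>>c1ccc([C@@:3]2(c3ncco3)[S:9][N:4]=[CH:2][O:5]2)cc1`. As drawn, from left to right, this step is a 1,3-dipolar cycloaddition of a nitrile sulfide to a carbonyl group. What do you see on the left? One molecule is a chain of three atoms, C2, N4 and S9. C2 carries one hydrogen, N4 carries the formal plus charge, and S9, at the other end, carries the formal minus charge. C2 and N4 are joined by a triple bond, N4 and S9 by a single bond. And the other molecule? It is a ketone whose carbonyl carbon, C3, is double-bonded to O5 and carries two rings. One is a phenyl ring of six carbons. The other is an oxazole ring of five atoms: three carbons, one nitrogen and one oxygen. It is joined to C3 through the ring carbon that stands between that nitrogen and that oxygen. C3 therefore has a ring on either side and no hydrogen. Which atom meets which? C2 meets O5, and the new bond C2-O5 forms. S9 meets C3, and the new bond S9-C3 forms. Two bonds form, one at each end of the chain, and no bond breaks. O5-C3 drops to a single bond, and C2-N4 goes from a triple bond to a double bond. What is new on the right? A five-membered ring of C2, N4, S9, C3 and O5, with the formal charges gone. C2 now bears its hydrogen, O5 and the double bond to N4. C3 bears the phenyl ring, the oxazole ring, O5 and S9, and it is drawn with one configuration. Both barriers are electronic energies in the gas phase, counted from the separated molecules, on geometries from B3LYP-D3(BJ)/def2-SVP. 8.8 kcal/mol at M06-2X/def2-TZVP, 7.4 kcal/mol at ωB97M-V/def2-TZVP: this step's barrier moves by -1.4 kcal/mol between the two. Among the 42 steps of its class computed alike the median move is -1.9 kcal/mol; between -2.5 kcal/mol and -1.4 kcal/mol lie eight of ten: this step lies at the upper edge of that span. What to allow for on a next step of this class computed alike: 0.6 kcal/mol around the barrier at M06-2X/def2-TZVP with the class's median added, as in eight of ten or more of these steps. For this step too the sum came within the allowance: 6.9 kcal/mol, 0.5 kcal/mol from its barrier at ωB97M-V/def2-TZVP; with nothing added the two barriers lie 1.4 kcal/mol apart; this step is one of the 42 steps counted.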